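Let us begin with what the forecaster could see: the drawn structures and the bonds that change. Numbers from the calculation it could not see. We put the same step on the board: `C[C@@H]1CC(C)(C)[N@+:8]([CH2:5][CH:2]=[CH2:4])([O-:9])[C@H](CCc2ccccc2)O1>>C1C(C)([N:8]([O:9][CH2:4][CH:2]=[CH2:5])[C@@H](O[C@@H]1C)CCc1ccccc1)C`.

In kind, the step is a [2,3]-sigmatropic shift of an N-allyl amine oxide.

We read the drawing together. In the reactant N8 is a ring nitrogen with a formal positive charge, and O9 on it has a formal negative charge. N8 also bears the allyl group through C5. Its two ring neighbours are a carbon with two methyl groups and a carbon with the phenethyl chain and the ring oxygen. C4 is the terminal alkene carbon. In the product the allyl group sits on O9 through C4, and the nitrogen is neutral. So C4-O9 forms and C5-N8 breaks, C4-C2 turns into a single bond, and C2-C5 turns into a double bond.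

The forecaster reasoned that a charge-separated reactant is poorly stabilised in the gas phase and that a neutral product should lie strongly downhill of it. It judged the C5-N8 bond to be weak. It argued that the ring oxygen weakens that bond a little. It expected an easy step on those grounds, though the reactant's internal charge attraction should keep the barrier from vanishing. The forecaster concluded that the transition state should be early. It expected the C5-N8 bond to give way readily and stretch. It expected the C4-O9 bond to stay long, with bond breaking slightly ahead of bond making.

We turn to the calculation. Energies and structures were computed with OrbMol v2, which is a neural network potential. Barriers start from the minimum at the start of the path, in gas-phase electronic energy.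

How high is the climb? The computation finds a barrier that comes to 19.2 kcal/mol. The blind guess of 14.0 kcal/mol for the barrier lay 5.2 kcal/mol too low. For the step as a whole we write down a reaction energy of -14.4 kcal/mol between the two end minima. The barrier is that of a single starting conformer.

Next we look inside the saddle point. The bond orders are of Wiberg's kind, by GFN2-xTB. The forming and breaking bonds carry a bond order of 0.39 for C4-O9 at the saddle and a bond order of 0.37 for C5-N8. Within the allyl unit we find a bond order of 1.46 for C2-C5 and a bond order of 1.47 for C4-C2.

Now the lengths, beginning with the bond that breaks. In the optimised reactant we have C5-N8 measuring 1.52 Å at the path's reactant end. Beside it we write a C5-N8 distance of 2.03 Å at the saddle point. The forecast of 1.95 Å for C5-N8 was 0.08 Å too short.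

We turn to the bond that forms, and the product structure shows C4-O9 measuring 1.42 Å in the path's last minimum. Beside that goes a C4-O9 distance of 2.01 Å at the saddle point. The forecast of 2.10 Å for C4-O9 turned out 0.09 Å too long. The potential mimics ωB97M-V in def2-TZVPD. The energy of the saddle point was lowered by three tenths of a kcal/mol, to agree with DFT on similar steps.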